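Bonds to make and break in `[CH2:4]=[O+:1][O-:9].c1coc([CH:6]=[CH2:8])c1>>c1coc([C@H:6]2[CH2:4][O:1][O:9][CH2:8]2)c1`: C4-C6 forms and O9-C8 forms, and nothing is drawn as breaking outright. As drawn, from left to right, this step is a 1,3-dipolar cycloaddition of a carbonyl oxide to an alkene. C4-O1 drops to a single bond, and C6-C8 drops to a single bond. On the left stand two molecules. One is the carbonyl oxide of formaldehyde, a chain of three heavy atoms: the methylene carbon C4 is double-bonded to O1, which bears the formal positive charge, and O1 is singly bonded to O9, which bears the formal negative charge. The other is a furan with a vinyl group on the ring carbon next to the ring oxygen. In that vinyl group, C6 is the carbon attached to the furan and carries one hydrogen, while C8 is the terminal carbon and carries two hydrogens. On the right stands one neutral molecule, with no formal charges left on O1 or O9. Its new saturated five-membered ring runs through C6, C4, O1, O9 and C8, with the two oxygens as neighbours. The furan is a substituent of this new ring, attached at C6, and C4 and C8 each carry two hydrogens. All energies are electronic energies in the gas phase; by reaction energy is meant the difference between the separate, relaxed molecules of the two sides; the geometries come from B3LYP-D3(BJ)/def2-SVP and stay the same at both levels. The reaction energy of this step is -62.3 kcal/mol at B3LYP-D3(BJ)/def2-SVP, -55.9 kcal/mol at B3LYP-D3(BJ)/def2-TZVP; that is a shift of +6.4 kcal/mol. In this class, with 241 steps counted, the shift has its median at +7.1 kcal/mol; +6.5 kcal/mol to +8.1 kcal/mol holds eight of ten; this step is among those counted and lies under that span. With a further step of this class in hand, its reaction energy at B3LYP-D3(BJ)/def2-SVP plus 7.1 kcal/mol stands for the one at B3LYP-D3(BJ)/def2-TZVP, give or take 1.0 kcal/mol, as far as that span reaches from the median; the margin tells how well the one level can stand in for the other in this class, not how accurate either is. This step by the rule: -62.3 kcal/mol plus 7.1 kcal/mol comes to -55.2 kcal/mol, against -55.9 kcal/mol at B3LYP-D3(BJ)/def2-TZVP, a gap of 0.7 kcal/mol, inside the margin; a step beyond the span's end nearer the median can still lie inside the margin, which is the span's longer side. B3LYP-D3(BJ)/def2-TZVP puts this step's reaction energy too high: on the same geometries ωB97M-V/def2-TZVP gives -67.2 kcal/mol.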